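`CC/[N:3]=[C:2](\COC(C)=O)[N:7](C)[C:1](C)=O`

C1-N3 has to form and C1-N7 has to break in the labelled reaction `CC/[N:3]=[C:2](\COC(C)=O)[N:7](C)[C:1](C)=O>>CC[N:3](/[C:2](COC(C)=O)=[N:7]/C)[C:1](C)=O`. As drawn, from left to right, this step is a 1,3-shift of an acyl group between the two nitrogens of an amidine. The reactant is a neutral open-chain molecule with no ring and no formal charge. Its amidine carbon, C2, carries three groups: N3 by a double bond, N7 by a single bond, and a methylene carbon bonded to the oxygen atom of an acetate ester. N3 bears an ethyl group as its one substituent beside C2. N7 is bonded to three carbons: C2, a methyl carbon and C1. C1 is the carbonyl carbon of an acetyl group, with a doubly bonded oxygen and a methyl group as its other substituents, so N7 is the nitrogen of an amide unit as well as a nitrogen of the amidine. The drawn path from C1 to N3 runs through N7 and C2. The ethyl group on one nitrogen and the methyl group on the other make the two ends of the amidine distinct. Four bonds change between the two structures. C1-N7 breaks and C1-N3 forms; N7-C2 rises to a double bond and C2-N3 drops to a single bond. The acetate ester, the methylene carbon, the ethyl group and the methyl group on N7 stand outside these changes and stay bonded as in the reactant. In the product the amide unit stands on N3, which now carries three carbons: that of the ethyl group, C1 and C2. N7 now carries its methyl group and the double bond to C2. Reactant and product hold the same atoms and are two distinct isomers. Counted from the reactant at its lowest located minimum; in this class one molecule passes through the saddle point; all at B3LYP-D3(BJ)/def2-SVP, geometries and harmonic frequencies too, as an ideal gas at 298.15 K and 1 atm. Added here are the changes in zero-point energy and thermal enthalpy and the entropy term, which is minus the temperature times the change in entropy. In electronic energy 31.4 kcal/mol, in free energy 31.0 kcal/mol: this reaction's correction comes to -0.4 kcal/mol. Four in five of 59 counted reactions of the class show a correction from -2.1 kcal/mol to -0.5 kcal/mol, median -1.3 kcal/mol; here it lies over that range. Taking 1.3 kcal/mol off the electronic barrier of each of these reactions gave the one in free energy to within 0.8 kcal/mol in at least four cases in five: the margin to keep. For this reaction the median correction gives 30.1 kcal/mol, the computed barrier 31.0 kcal/mol: a gap of 0.9 kcal/mol, outside the margin.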